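The bonds to be made and broken are named by the atom labels of the reaction as drawn: `O=c1o[cH:9][cH:7][cH:8][cH:2]1.C[C:3](Cl)=[CH2:5]>>C[C@:3]1(Cl)[C@@H:2]2C(=O)O[C@@H:9]([CH:7]=[CH:8]2)[CH2:5]1`. The step drawn here, read from left to right, is a Diels-Alder reaction of a 2-pyrone with an alkene. Two molecules stand on the left. One is the pyrone, a six-membered ring of one oxygen and five carbons: a carbonyl carbon is bonded to the ring oxygen, and the ring runs on through C9, C7 and C8 to C2, which closes it at the carbonyl carbon, with double bonds at C9-C7 and C8-C2. The other is the alkene, a chlorinated propene: C3 bears a chlorine atom and a methyl group and is double-bonded to the methylene end C5. One molecule stands on the right, a bridged bicyclic lactone. The new bond C2-C3 joins the ring carbon next to the carbonyl carbon to the chlorine-bearing carbon, and the new bond C9-C5 joins the ring carbon next to the ring oxygen to the methylene end. Of the drawn bonds, none breaks. C3-C5, C7-C9 and C2-C8 each drop to a single bond, and C8-C7 rises to a double bond. C2 and C9 are the bridgeheads, each carrying one hydrogen, and three two-atom bridges link them: the carbonyl carbon with the ring oxygen, C8 with C7, and C3 with C5. C2, C3 and C9 are drawn as stereocentres. Throughout this class two molecules become one; energies, geometries and harmonic frequencies alike come from B3LYP-D3(BJ)/def2-SVP, gas phase; the two reaction energies told here are taken between the separate, relaxed molecules of the two sides, as the product side's energy less the reactant side's. The correction of this step is +4.4 kcal/mol: its reaction energy is -25.3 kcal/mol in electronic energy and -20.9 kcal/mol with zero-point energy. Every vibration keeps some energy even at absolute zero, its zero-point energy; two molecules end as one, so free motion has turned into further vibrations, and the product side holds more zero-point energy. Class aside, over 22,029 computed steps in which two molecules become one, none larger than 28 non-hydrogen atoms, the median of the corrections is +4.5 kcal/mol and four in five fall between +3.4 kcal/mol and +5.6 kcal/mol; for a similar step of a class not counted here: add 4.5 kcal/mol to its electronic reaction energy; margin 1.1 kcal/mol. That count is mostly of cycloadditions, though, and a whole class of any kind can lie outside its margin. Among 317 counted steps of this class the median correction is +4.5 kcal/mol; +4.1 kcal/mol to +4.9 kcal/mol holds four in five; this step's own correction lies inside that range. To estimate the reaction energy with zero-point energy of a further step of this class, add 4.5 kcal/mol to its electronic reaction energy and allow 0.4 kcal/mol, that range's farthest reach from its median; what the margin covers is the correction's spread, not the error of a reaction energy. The coarser rule, worked on this step, gives -20.8 kcal/mol where the calculation has -20.9 kcal/mol: 0.1 kcal/mol apart, inside the coarser rule's margin of 1.1 kcal/mol. With the class's median instead, -25.3 kcal/mol plus 4.5 kcal/mol makes -20.8 kcal/mol, 0.1 kcal/mol away from the computed -20.9 kcal/mol, inside the class's margin of 0.4 kcal/mol; the two estimates are equally close.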